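`CO[C:8](=[CH2:6])[N-:1][N+:2]#[C:5]c1ccccc1`

Both reactions start from the same open chain: a phenyl group on C5, a triple bond from C5 to N2, then N1, then C8, and a methylene end, C6, doubly bonded to C8. As drawn, N1 bears the minus sign and N2 the plus sign. The methoxy member is `CO[C:8](=[CH2:6])[N-:1][N+:2]#[C:5]c1ccccc1>>CO[C:8]1=[N:1][N:2]=[C:5](c2ccccc2)[CH2:6]1`, and the difluoromethyl member is `FC(F)[C:8](=[CH2:6])[N-:1][N+:2]#[C:5]c1ccccc1>>FC(F)[C:8]1=[N:1][N:2]=[C:5](c2ccccc2)[CH2:6]1`. In both, the two ends of the chain join: C5-C6 forms, N1-C8 rises to a double bond, C8-C6 drops to a single bond, and C5-N2 goes from triple to double as drawn. The signs on N1 and N2 are gone in the product. The product of each reaction holds a five-membered ring.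

One group differs, the one on C8: methoxy in one member, difluoromethyl in the other. C8 forms no new bond, but its links to N1 and C6 both change, and it stands directly beside C6, one end of C5-C6. What does the exchange on C8 do to the barrier? What happens at the two atoms of the new bond, one adjacent to C8 and the other further off? And where does each step end?

Energies come next, and the level is ωB97M-V/def2-TZVP//B3LYP-D3(BJ)/def2-SVP in the gas phase and the energies are given in electronic energy, unless something else is named; a barrier is counted from the reactant at its lowest located minimum. Turning to the barrier itself, going from the difluoromethyl member to the methoxy member lowers the barrier in electronic energy above the reactant at its lowest located minimum at ωB97M-V/def2-TZVP//B3LYP-D3(BJ)/def2-SVP in the gas phase by 3.1 kcal/mol, from 13.9 kcal/mol to 10.8 kcal/mol. Beside these stands a second pair of barriers: the barrier in electronic energy above the reactant at its lowest located minimum at B3LYP-D3(BJ)/def2-SVP in the gas phase for the methoxy member, 13.4 kcal/mol, is lower than that for the difluoromethyl member, 18.2 kcal/mol.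

The two transition states are the next thing to look at, one bond and one atom at a time. Here the charges are IAO charges and the bond orders are of Wiberg's kind, in the IAO basis, at B3LYP-D3(BJ)/def2-SVP. The transition state is early in both members. How far has the new bond C5-C6 come in each, and what charge sits on C5, the end of it that carries the phenyl group? The two members are about the same in the share of its change in bond order that C5-C6 has made and the charge on C5, all at the transition state. Where does each step end? The reaction energy in electronic energy between the separate, relaxed molecules of the two sides at ωB97M-V/def2-TZVP//B3LYP-D3(BJ)/def2-SVP in the gas phase for the difluoromethyl member, -50.5 kcal/mol, is higher than that for the methoxy member, -56.6 kcal/mol.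

That leaves C6, the methylene end of the new bond, the atom beside C8. What charge does it carry at each transition state? The charge on C6 at the transition state of the methoxy member, -0.43 e, is more negative than that at the transition state of the difluoromethyl member, -0.36 e. Does the charge on C6 go along with the barrier in this pair?

In this pair the lower barrier in electronic energy above the reactant at its lowest located minimum at ωB97M-V/def2-TZVP//B3LYP-D3(BJ)/def2-SVP in the gas phase goes with the more negative charge on C6 at the transition state.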